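`CC(=O)O/[CH:6]=[CH:8]/[CH:5]=[CH2:2].C[C:9](c1ccco1)=[S:7]>>CC(=O)O[C@@H:6]1[CH:8]=[CH:5][CH2:2][S:7][C@@:9]1(C)c1ccco1`

`CC(=O)O/[CH:6]=[CH:8]/[CH:5]=[CH2:2].C[C:9](c1ccccc1)=[S:7]>>CC(=O)O[C@H:6]1[CH:8]=[CH:5][CH2:2][S:7][C@:9]1(C)c1ccccc1`

The two reactions drawn here belong to one class: read from left to right, each is a hetero-Diels-Alder reaction of a diene with a thiocarbonyl compound.

Both the 2-furyl member and the phenyl member start from the same diene, a four-carbon chain running C6, C8, C5, C2, with double bonds at C6-C8 and C5-C2. C6 carries an acetoxy group through its ester oxygen, and C2 is a methylene end. The partner in each reaction is a thioketone with a carbon-sulfur double bond, C9-S7, and a methyl group on C9. In both reactions two bonds form, C6-C9 and C2-S7, and no bond breaks. C6-C8 drops to a single bond, as do C5-C2 and C9-S7, and C8-C5 rises to a double bond. The one group that is changed stands on C9. In the 2-furyl member it is a five-membered ring with one oxygen, attached through the carbon next to that oxygen; in the phenyl member it is a six-membered ring of carbon atoms. C9 is itself a reacting atom, and the changed group sits directly on it. Each product is a six-membered ring of S7, C2, C5, C8, C6 and C9, with C8-C5 as its one double bond. The acetoxy group remains on C6, and C9 carries the methyl group and the changed group beside the ring sulfur.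

Either member's barrier starts from the separated molecules; gaps of 1.0 kcal/mol or less are left uncalled; the geometries come from B3LYP-D3(BJ)/def2-SVP for both levels; all barriers here are electronic energies in the gas phase.

The 2-furyl member's barrier stands at 10.5 kcal/mol and the phenyl member's at 8.9 kcal/mol at M06-2X/def2-TZVP; the phenyl member's is the lower by 1.6 kcal/mol.

For the 2-furyl member the barrier at ωB97M-V/def2-TZVP is 11.5 kcal/mol, for the phenyl member it is 9.9 kcal/mol, a gap of 1.6 kcal/mol with the phenyl member as the lower.

Between M06-2X/def2-TZVP and ωB97M-V/def2-TZVP the two barriers move by +1.0 kcal/mol (the 2-furyl member) and +1.0 kcal/mol (the phenyl member): taken as the phenyl member's barrier less the 2-furyl member's, the gap is -1.6 kcal/mol before the change and after, the same to the tenth.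

Among 31 counted pairs that 52 reactions of the class form, a gap moves by 0.1 kcal/mol in the median where a barrier moves by 0.7 kcal/mol (sizes alone), and by 0.2 kcal/mol or less in eight pairs of ten; 16 of the pairs have a gap that is called at M06-2X/def2-TZVP: at ωB97M-V/def2-TZVP the order is kept in 14 of these, turned round in none and too close to call in 2; this pair is one of those counted.

Where a further pair of the class comes in, take the gap at M06-2X/def2-TZVP as the estimate of the gap at ωB97M-V/def2-TZVP, usually to within 0.2 kcal/mol; against a gap's 0.1 kcal/mol, a barrier's own median move is 0.7 kcal/mol: twice as much or more; the 0.2 kcal/mol comes from the spread of the gaps' moves and says nothing of the error of either level.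

For this pair the gap's move is 0.0 kcal/mol: within the 0.2 kcal/mol that covers eight cases of ten; the order of the two holds, with the phenyl member the lower at M06-2X/def2-TZVP as at ωB97M-V/def2-TZVP.

How often such an estimate holds was counted on some computed cases of the class; for further cases it may hold less often.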